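The forecaster thought first of a one-carbon elimination. In `CC[C@@H:9]([CH3:7])[NH:4]C=O` the carbon C9 carries a hydrogen H9, a methyl carbon C7, an ethyl group and the nitrogen N4 of a formamide unit. The step is written as `CC[C@H:9]([NH:4]C=O)[CH3:7]>>CC[C-:9]=[NH+:4]C=O.[CH4:7]`. Reading the drawing, C9-H9 breaks, C9-C7 breaks and C7-H9 forms, so methane `C` leaves and C9 stays behind with two neighbours in `CC[C-]=[NH+]C=O`. The three reacting atoms make up a ring of three at the transition state.

The forecaster reasoned that the lone pair on the nitrogen would feed into the empty orbital left on the carbon. It reasoned that the carbonyl group would pull part of that donation back. The forecaster judged that the divalent carbon would therefore be less costly than one carrying alkyl groups alone. The forecaster held that cutting two strong bonds on one carbon at once, with no outside help, should still cost a great deal. It expected the barrier to be very large, and it expected the help from nitrogen to take something off what a plain alkane would need.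

On geometry, the forecaster pictured a tight triangle of the three reacting atoms. It reasoned that a step running so steeply up in energy should have a saddle point that looks like the products. The forecaster expected the hydrogen to sit roughly midway between the two carbons, and it expected a lean toward the new bond to the methyl carbon. The forecaster concluded that the transition state would be late.

Now to what the calculation gives, starting with the triangle itself. At the start it finds C9-H9 at 1.10 Å at the reactant end of the path and C9-C7 at 1.53 Å. The saddle point it locates has C7-H9 at 1.38 Å and C9-H9 at 1.23 Å and C9-C7 at 2.29 Å at the transition state. For the two distances to the hydrogen, C7-H9 at the transition state, 1.38 Å, is longer than C9-H9, 1.23 Å. So the guess that the hydrogen would lean toward the methyl carbon does not hold. Once methane is released the calculation gives C7-H9 at 1.10 Å at the product end of the path. The saddle point has a single imaginary frequency of 1187i cm-1. In that motion, of the stretching of the three forming and breaking bonds in the imaginary mode, C7-H9 makes up 74%, and of the stretching of the three forming and breaking bonds in the imaginary mode, C9-C7 makes up 1%.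

Distances are one view, and the bond orders are another. A word on definitions: the bond orders are of Wiberg's kind, in the IAO basis and the charges are IAO charges. The calculation gives a C7-H9 bond order of 0.36 at the transition state and a C9-H9 bond order of 0.57. For the two bonds that C9 gives up, the bond order of C9-C7 at the transition state, 0.50, is smaller than that of C9-H9, 0.57. The link to nitrogen shows a C9-N4 bond order of 1.23 at the transition state. As a measure of the whole, the three forming and breaking bonds have made 42% of their change in bond order on average. According to the calculation, along the path the bonds change in one stage. The methyl carbon is found as C7 with a charge of -0.39 e at the reactant end of the path and then as C7 with a charge of -0.50 e at the transition state.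

What does it cost? The convention comes before the figures: unless something else is named, an energy here is an electronic energy at B3LYP-D3(BJ)/def2-SVP in the gas phase, and a barrier is counted from the minimum at the reactant end of the path. The calculation gives a barrier of 85.4 kcal/mol in electronic energy above the minimum at the reactant end of the path at B3LYP-D3(BJ)/def2-SVP in the gas phase. For the step as a whole it gives a reaction energy of 67.0 kcal/mol in electronic energy between the minima at the two ends of the path at B3LYP-D3(BJ)/def2-SVP in the gas phase.

That leaves the guesses, one at a time. On the height of the climb, the blind forecast of 80.0 kcal/mol for the barrier in electronic energy above the minimum at the reactant end of the path at B3LYP-D3(BJ)/def2-SVP in the gas phase came out 5.4 kcal/mol too low. On the new bond to the methyl carbon, the blind forecast of 1.45 Å for C7-H9 at the transition state came out 0.07 Å too long, which counts as a hit. On the bond that C9 gives up to hydrogen, the forecast of 1.35 Å for C9-H9 came out 0.12 Å too long, which counts as a hit. On where the saddle point lies along the way, the blind forecast that the transition state would be late does not hold: the saddle point is central.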